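Start with the bonds, and read them straight off the drawn step: `C=C(C(=O)OC)/[CH:2]=[CH:5]\[CH:1]=[CH:4]/[CH2:7]C>>C=C(C(=O)OC)[CH2:2]/[CH:5]=[CH:1]\[CH:4]=[CH:7]\C`. H7-C7 breaks and H7-C2 forms. Taken alone, that pair is a hydrogen changing its carbon, yet the drawing also asks for changes along the chain between those two atoms. C7-C4 rises to a double bond, C4-C1 drops to a single bond, C1-C5 rises to a double bond, and C5-C2 drops to a single bond.

What do you see at the two ends? On the left, C7 carries H7 and a methyl group, and C2 is a doubly bonded chain carbon joined to the carbon that holds the ester group and the methylene end. On the right, C7 is part of a double bond with its methyl group still on it, and C2 is a saturated carbon with two hydrogens. It stands between the ester-bearing carbon and the new pair of double bonds.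

The step drawn here, read from left to right, is a [1,5]-sigmatropic hydrogen shift.

Now some questions for you. How high is the barrier of this step? Counted from where? And what happens to the number when the level of theory changes on the same geometries?

Fix the convention before any number: energies are given in electronic energy at ωB97M-V/def2-TZVP//B3LYP-D3(BJ)/def2-SVP in the gas phase, unless something else is named, and a barrier is counted from the reactant at its lowest located minimum. On that count, this step has a barrier in electronic energy above the reactant at its lowest located minimum at ωB97M-V/def2-TZVP//B3LYP-D3(BJ)/def2-SVP in the gas phase that comes to 38.4 kcal/mol.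

From where else can you count? The path through the saddle point ends at a minimum on the reactant side, and that minimum is a starting point of its own. Counted from it, the step shows a barrier in electronic energy above the minimum at the reactant end of the path at ωB97M-V/def2-TZVP//B3LYP-D3(BJ)/def2-SVP in the gas phase that comes to 36.0 kcal/mol.

Now hold the geometries and change the level. What does each one give? On the geometries optimised at B3LYP-D3(BJ)/def2-SVP, the saddle point's and those of the minima on both sides, the barrier in electronic energy above the reactant at its lowest located minimum in the gas phase comes to 35.1 kcal/mol at B3LYP-D3(BJ)/def2-SVP, 38.6 kcal/mol at M06-2X/def2-TZVP, 34.2 kcal/mol at PBE0-D3(BJ)/def2-TZVP, 36.8 kcal/mol at ωB97X-D/def2-SVP and 38.4 kcal/mol at ωB97M-V/def2-TZVP.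

Go through them one at a time, with the geometries' own level as the yardstick. In the first case, set against B3LYP-D3(BJ)/def2-SVP, M06-2X/def2-TZVP//B3LYP-D3(BJ)/def2-SVP raises the barrier, counted from the reactant at its lowest located minimum, by 3.5 kcal/mol, both in electronic energy in the gas phase. In the second, set against B3LYP-D3(BJ)/def2-SVP, ωB97X-D/def2-SVP//B3LYP-D3(BJ)/def2-SVP raises the barrier, counted from the reactant at its lowest located minimum, by 1.7 kcal/mol, both in electronic energy in the gas phase. And in the third, set against B3LYP-D3(BJ)/def2-SVP, PBE0-D3(BJ)/def2-TZVP//B3LYP-D3(BJ)/def2-SVP moves the barrier, counted from the reactant at its lowest located minimum, by 0.9 kcal/mol, which counts as about the same, both in electronic energy in the gas phase.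

Where does the step lead? Look at the ends once again: on the left, the three carbon-carbon double bonds alternate in one unbroken line, and on the right, C2 interrupts that line. What energy separates the two ends?

The step has a -0.7 kcal/mol reaction energy in electronic energy between the minima at the two ends of the path at B3LYP-D3(BJ)/def2-SVP in the gas phase.

It also has a -2.2 kcal/mol reaction energy in electronic energy between the minima at the two ends of the path at ωB97M-V/def2-TZVP//B3LYP-D3(BJ)/def2-SVP in the gas phase.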